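On seeing `CC/[C:5](C)=[S+:3]/[O-:1].C[C:6]#[C:4]Br>>CC[C@@:5]1(C)[S:3][O:1][C:6](C)=[C:4]1Br`, the eye goes to the chain of C5, S3 and O1 and to the triple bond between C4 and C6. As drawn, from left to right, this step is a 1,3-dipolar cycloaddition of a sulfine (a thiocarbonyl oxide) to an alkyne. Partner A is `CC/[C:5](C)=[S+:3]/[O-:1]`, which bears O1, S3 and C5, and partner B is `C[C:6]#[C:4]Br`, which bears C4 and C6. S3 carries a formal positive charge and O1 a formal negative one. C5 carries an ethyl and a methyl group, C4 carries the bromine, and C6 carries a methyl group. Two bonds form, C5-C4 and O1-C6, and they close a five-membered ring of C5, S3, O1, C6 and C4, with a double bond between C6 and C4 in the product, while C5-S3 drops from a double to a single bond.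

The forecaster reasoned that C5 would be the more nucleophilic and more polarizable end of the three-atom unit. It expected the electronegative oxygen end to engage later. The forecaster judged that the bromine would make C4 the more electrophilic alkyne carbon. C5-C4 should therefore be the shorter of the two forming bonds at the transition state. O1-C6 should stay appreciably longer. On the barrier, the forecaster argued that an alkyne would be a stiffer and poorer partner than an alkene. The ethyl and methyl groups on C5 should make the approach of C4 costly in deformation. Only mild help was expected from the bromine. The forecaster concluded that these costs would lift the barrier above that of a typical addition of a dipole to an alkene. The forecaster reasoned that exchanging the sulfine and a triple bond for a ring with two new sigma bonds would release much energy. That should move the transition state somewhat before the midpoint. The forecaster concluded that the slower oxygen side would leave the transition state central.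

The calculation speaks to these points one at a time, beginning with the geometry. In the calculation the path runs in one stage, and the saddle point has a single imaginary frequency of 400i cm-1. The optimised structure has C5-C4 measuring 2.31 Å at the transition state. The forecast of 2.25 Å for C5-C4 was 0.06 Å too short, which counts as a hit. The carbon-oxygen closure stands at O1-C6 measuring 2.17 Å. The forecast of 2.50 Å for O1-C6 was 0.33 Å too long. The guess that C5-C4 would be the shorter of the two forming bonds does not hold. The same two bonds share the motion across the saddle point. Of the stretching of the two forming bonds in the imaginary mode, C5-C4 makes up 60%, and of the stretching of the two forming bonds in the imaginary mode, O1-C6 makes up 40%. In the product the ring has C5-C4 measuring 1.52 Å at the product end of the path and O1-C6 measuring 1.36 Å.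

The frontier orbitals of the separate partners are the next question. The gap from the HOMO of partner A to the LUMO of partner B at B3LYP-D3(BJ)/def2-SVP, 6.6 eV, is larger than the gap from the HOMO of partner B to the LUMO of partner A at B3LYP-D3(BJ)/def2-SVP, 5.2 eV.

Now the energy. Energies are given in enthalpy at ωB97M-V/def2-TZVP//B3LYP-D3(BJ)/def2-SVP in the gas phase, unless something else is named, and a barrier is counted from the separated molecules. Reaching the shapes of the saddle point has a cost for each partner: the electronic distortion energy of partner A at B3LYP-D3(BJ)/def2-SVP in the gas phase, 14.1 kcal/mol, and that of partner B, 14.0 kcal/mol, are about the same. Against this stands an electronic interaction energy of -15.8 kcal/mol between the two distorted partners at the transition state at B3LYP-D3(BJ)/def2-SVP in the gas phase. Electronic energy alone comes to a barrier of 12.2 kcal/mol in electronic energy above the separated molecules at B3LYP-D3(BJ)/def2-SVP in the gas phase. The enthalpy profile has a barrier of 22.5 kcal/mol in enthalpy above the separated molecules at ωB97M-V/def2-TZVP//B3LYP-D3(BJ)/def2-SVP in the gas phase. The blind forecast of 22.0 kcal/mol for the barrier in enthalpy above the separated molecules at ωB97M-V/def2-TZVP//B3LYP-D3(BJ)/def2-SVP in the gas phase was 0.5 kcal/mol too low, which counts as a hit. The step as a whole comes with a -53.3 kcal/mol reaction energy in enthalpy between the separate, relaxed molecules of the two sides at ωB97M-V/def2-TZVP//B3LYP-D3(BJ)/def2-SVP in the gas phase.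

How far have the bonds come at the saddle point? By bond order is meant the Wiberg bond order in the IAO basis, by charge the IAO charge, at B3LYP-D3(BJ)/def2-SVP. The bond order of C5-C4 at the transition state, 0.29, and that of O1-C6, 0.27, are about the same. Among the bonds already in place, the structure has C5-S3 with a bond order of 1.32 at the transition state, C4-C6 with a bond order of 2.41 and S3-O1 with a bond order of 1.14. C5-C4 has made 29% of its change in bond order, and O1-C6 has made 26% of its change in bond order. On average the two forming bonds stand at 28% of their change in bond order, with a synchronicity of 0.93 at the transition state. The blind forecast that the transition state would be central does not hold: this is an early transition state.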